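`C[C:3](C)([C:8]#[CH:6])[O:7][S@@:2](=O)c1ccc(Br)cc1`

The bonds change in a ring of five atoms at the transition state, S2, O7, C3, C8 and C6, in the step `C[C:3](C)([C:8]#[CH:6])[O:7][S@@:2](=O)c1ccc(Br)cc1>>C[C:3](C)=[C:8]=[CH:6][S:2](=O)(c1ccc(Br)cc1)=[O:7]`. The step drawn here, read from left to right, is a [2,3] rearrangement of a propargyl sulfinate to an allenyl sulfone. On the left, O7 joins S2 to C3, C3 carries two methyl groups, and C8 ties C3 to the terminal alkyne carbon C6. The aryl ring with its bromine stays on S2 throughout. On the right, C6 is bonded to S2, and S2 bears two doubly bonded oxygens, O7 among them. The C6-S2 bond forms and C3-O7 breaks. C8-C3 rises to a double bond, and O7-S2 rises to a double bond. C6-C8 is a triple bond as drawn on the left and a double bond on the right.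

How high is the saddle point of this step? Does that height stay one number when the kind of energy changes? And from which point on the path is it counted?

For the energies, what follows is electronic energy at ωB97M-V/def2-TZVP on geometries from B3LYP-D3(BJ)/def2-SVP in the gas phase, with each barrier counted from the reactant at its lowest located minimum, wherever nothing else is named. The calculation places the saddle point at a barrier of 30.5 kcal/mol at ωB97M-V/def2-TZVP//B3LYP-D3(BJ)/def2-SVP in the gas phase, in electronic energy, above the reactant at its lowest located minimum. Next comes zero-point energy, and the computed value is a barrier of 29.3 kcal/mol at ωB97M-V/def2-TZVP//B3LYP-D3(BJ)/def2-SVP in the gas phase, in electronic energy with zero-point energy, above the reactant at its lowest located minimum. At B3LYP-D3(BJ)/def2-SVP in the gas phase, electronic energy with zero-point energy in place of electronic energy lowers the barrier, counted from the reactant at its lowest located minimum, by 1.2 kcal/mol. The enthalpy of activation is the difference in enthalpy between the transition state and the reactant. In this kind of energy the saddle point stands at a barrier of 29.1 kcal/mol at ωB97M-V/def2-TZVP//B3LYP-D3(BJ)/def2-SVP in the gas phase, in enthalpy, above the reactant at its lowest located minimum. At B3LYP-D3(BJ)/def2-SVP in the gas phase, enthalpy in place of electronic energy lowers the barrier, counted from the reactant at its lowest located minimum, by 1.4 kcal/mol. The step to free energy brings a barrier of 30.4 kcal/mol at ωB97M-V/def2-TZVP//B3LYP-D3(BJ)/def2-SVP in the gas phase, in free energy (harmonic, 1 atm), above the reactant at its lowest located minimum. At B3LYP-D3(BJ)/def2-SVP in the gas phase, free energy (harmonic, 1 atm) in place of electronic energy moves the barrier, counted from the reactant at its lowest located minimum, by 0.1 kcal/mol: the two values count as about the same. Treating the low modes after Grimme yields a barrier of 29.9 kcal/mol at ωB97M-V/def2-TZVP//B3LYP-D3(BJ)/def2-SVP in the gas phase, in free energy (low modes after Grimme, 1 atm), above the reactant at its lowest located minimum. At B3LYP-D3(BJ)/def2-SVP in the gas phase, free energy (low modes after Grimme, 1 atm) in place of electronic energy moves the barrier, counted from the reactant at its lowest located minimum, by 0.6 kcal/mol: the two values count as about the same. The standard state is the remaining setting. With the harmonic treatment, the other standard state brings a barrier of 30.4 kcal/mol at ωB97M-V/def2-TZVP//B3LYP-D3(BJ)/def2-SVP in the gas phase, in free energy (harmonic, 1 M), above the reactant at its lowest located minimum. With the low modes after Grimme, it brings a barrier of 29.9 kcal/mol at ωB97M-V/def2-TZVP//B3LYP-D3(BJ)/def2-SVP in the gas phase, in free energy (low modes after Grimme, 1 M), above the reactant at its lowest located minimum.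

The step starts from a single molecule, so no pair of partners enters the count. The minimum at the reactant end of the path is a starting point of its own. Counted from there, the calculation arrives at a barrier of 30.5 kcal/mol at ωB97M-V/def2-TZVP//B3LYP-D3(BJ)/def2-SVP in the gas phase, in electronic energy, above the minimum at the reactant end of the path.

The step closes with a -13.5 kcal/mol reaction energy at ωB97M-V/def2-TZVP//B3LYP-D3(BJ)/def2-SVP in the gas phase, in electronic energy, between the minima at the two ends of the path. The same minima give a -1.9 kcal/mol reaction energy at B3LYP-D3(BJ)/def2-SVP in the gas phase, in electronic energy, between the minima at the two ends of the path.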